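Two molecules start all four paths: the diene `C[C:1]([CH:7]=[CH2:3])=[CH2:9]` and the aldehyde `CN(C)C(=O)C[CH:4]=[O:8]`. The carbon-oxygen double bond of the aldehyde adds across the two ends of the diene, C3 and C9, and a six-membered ring containing one oxygen closes. The open point is which end takes which atom. On the two para paths, drawn as `C[C:1]([CH:7]=[CH2:3])=[CH2:9].CN(C)C(=O)C[CH:4]=[O:8]>>CN(C)C(=O)C[C@H:4]1[CH2:3][CH:7]=[C:1](C)[CH2:9][O:8]1`, C3-C4 and C9-O8 form, and the dimethylamide side chain on C4 ends up across the ring from the methyl-bearing C1. On the two meta paths, drawn as `C[C:1]([CH:7]=[CH2:3])=[CH2:9].CN(C)C(=O)C[CH:4]=[O:8]>>CN(C)C(=O)C[C@H:4]1[CH2:9][C:1](C)=[CH:7][CH2:3][O:8]1`, C9-C4 and C3-O8 form, and C9 stands between C4 and C1 in the ring. On all of them C4-O8, C1-C9 and C3-C7 drop to single bonds and C1-C7 rises to a double bond. Each way of joining the atoms comes in two forms, endo and exo, and at each of the four transition states the reacting atoms form a ring of six atoms.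

What has to be known? How far have the new bonds come at each transition state? What barrier does each path have? Between endo and exo on the meta side, which is favoured, and by how much? Do the products differ in energy?

Judging progress needs a definition: bond orders are Wiberg bond orders in the IAO basis and charges are IAO charges, at B3LYP-D3(BJ)/def2-SVP. Energies need one too: unless something else is named, barriers are counted from the separated molecules and given in electronic energy, in the gas phase, at ωB97M-V/def2-TZVP//B3LYP-D3(BJ)/def2-SVP.

Take the endo para path. On average the two forming bonds stand at 41% of their change in bond order at the transition state of the endo para path, with a synchronicity of 0.84 at the transition state of the endo para path. At the diene ends the calculation has C3 with a charge of -0.28 e at the transition state of the endo para path and C9 with a charge of -0.14 e. How high is this saddle point? The path has a barrier on the endo para path of 26.5 kcal/mol in electronic energy above the separated molecules at ωB97M-V/def2-TZVP//B3LYP-D3(BJ)/def2-SVP in the gas phase.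

Now the exo meta path, with its other pair of new bonds. On average the two forming bonds stand at 40% of their change in bond order at the transition state of the exo meta path, with a synchronicity of 0.79 at the transition state of the exo meta path. The diene ends here show C9 with a charge of -0.30 e at the transition state of the exo meta path and C3 with a charge of -0.13 e. This path comes to a barrier on the exo meta path of 22.8 kcal/mol in electronic energy above the separated molecules at ωB97M-V/def2-TZVP//B3LYP-D3(BJ)/def2-SVP in the gas phase.

The endo meta path makes the same bonds. On average the two forming bonds stand at 41% of their change in bond order at the transition state of the endo meta path, with a synchronicity of 0.79 at the transition state of the endo meta path. Its barrier is a barrier on the endo meta path of 24.1 kcal/mol in electronic energy above the separated molecules at ωB97M-V/def2-TZVP//B3LYP-D3(BJ)/def2-SVP in the gas phase.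

That leaves the exo para path. On average the two forming bonds stand at 41% of their change in bond order at the transition state of the exo para path, with a synchronicity of 0.84 at the transition state of the exo para path. For this one the calculation finds a barrier on the exo para path of 25.1 kcal/mol in electronic energy above the separated molecules at ωB97M-V/def2-TZVP//B3LYP-D3(BJ)/def2-SVP in the gas phase.

All four barriers now stand, and the meta pair can be settled. On that question, the exo meta path is favoured over the endo meta path, of the paths computed. In numbers, going from the exo meta path to the endo meta path raises the barrier in electronic energy above the separated molecules at ωB97M-V/def2-TZVP//B3LYP-D3(BJ)/def2-SVP in the gas phase by 1.3 kcal/mol, from 22.8 kcal/mol to 24.1 kcal/mol. Across the four paths, the lowest barrier in electronic energy above the separated molecules at ωB97M-V/def2-TZVP//B3LYP-D3(BJ)/def2-SVP in the gas phase in the series is 22.8 kcal/mol, on the exo meta path. Beside it, the highest barrier in electronic energy above the separated molecules at ωB97M-V/def2-TZVP//B3LYP-D3(BJ)/def2-SVP in the gas phase in the series is 26.5 kcal/mol, on the endo para path. The series covers a range of 3.7 kcal/mol between the lowest and the highest value of the barrier in electronic energy above the separated molecules at ωB97M-V/def2-TZVP//B3LYP-D3(BJ)/def2-SVP in the gas phase in the series.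

Where on the path do the saddle points stand? The transition state is central in all four paths. Which new bond has come further in the meta pair? At the transition state of the exo meta path, C9-C4 is further along than C3-O8, and C9-C4 is further along than C3-O8 at the transition state of the endo meta path. And the products? In rising order of the reaction energy in electronic energy between the separate, relaxed molecules of the two sides at ωB97M-V/def2-TZVP//B3LYP-D3(BJ)/def2-SVP in the gas phase: the endo para path, -29.3 kcal/mol, and the endo meta path, -29.0 kcal/mol, and the exo meta path, -29.0 kcal/mol, and the exo para path, -28.7 kcal/mol, about the same.

What does the method used for the geometries give for the meta pair? The exo meta path has a barrier on the exo meta path of 16.4 kcal/mol in electronic energy above the separated molecules at B3LYP-D3(BJ)/def2-SVP in the gas phase. The endo meta path has a barrier on the endo meta path of 18.4 kcal/mol in electronic energy above the separated molecules at B3LYP-D3(BJ)/def2-SVP in the gas phase.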